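I start from the drawing: `C[CH:7]=[CH2:9].C[N:5](N)[C:2](=O)O>>C[CH:7]([CH2:9][C:2](=O)O)[N:5](C)N`.

On the left stand two molecules. C7 is the inner carbon of the double bond. It carries a methyl group and one hydrogen. C9 is the methylene end of that double bond, with two hydrogens. In the other molecule N5 carries three groups: a methyl group, an amino group and the carbonyl carbon C2. C2 carries a doubly bonded oxygen and a hydroxyl group, so a carboxyl group stands on nitrogen.

Now the right side. C7 holds N5 and C9 holds C2. The methyl and amino groups stay on N5. The two oxygens stay on C2. So the carboxyl group has moved from nitrogen to the methylene end, and the nitrogen stands on the carbon with the methyl group. Neither side of the drawing has a ring.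

I count the changes. C2-C9 forms. N5-C7 forms. N5-C2 breaks. C7-C9 drops to a single bond. So the two carbons of the double bond add across N5-C2. At the transition state the reacting atoms C2, N5, C7 and C9 form a ring of four atoms.

Three things stay open for me. How high is the barrier? Where along the path does the transition state lie? Do the bonds change together or one after the other?

I fix my terms now. Energies are given in electronic energy at B3LYP-D3(BJ)/def2-SVP in the gas phase, unless something else is named, and a barrier is counted from the complex of the two partners. By bond order is meant the Wiberg bond order in the IAO basis, by charge the IAO charge.

I begin on the reactant side and look at the gap between C2 and C9, the gap between N5 and C7, and N5-C2 itself. 1% into the stretch of the path in which the bonds change, the electronic energy at B3LYP-D3(BJ)/def2-SVP in the gas phase stands at 22.4 kcal/mol above the complex of the two partners; C2-C9 is 2.54 Å long (bond order 0.02), N5-C7 is 2.40 Å long (0.03), N5-C2 is 1.40 Å long (1.06).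

Next I look for the top of the climb. The transition state lies at 33% of the stretch of the path in which the bonds change. That saddle point stands at a 55.2 kcal/mol barrier in electronic energy above the complex of the two partners at B3LYP-D3(BJ)/def2-SVP in the gas phase. Beside it I set a 56.2 kcal/mol barrier in electronic energy above the complex of the two partners at ωB97M-V/def2-TZVP//B3LYP-D3(BJ)/def2-SVP in the gas phase. How do I class that position? Judged by how far the bond changes have come, the transition state is central.

Now for the order of the bonds. I take each one in turn. C2-C9 is half changed at 35% of the stretch of the path in which the bonds change, N5-C7 is half changed at 37% of that stretch, and N5-C2 is half changed at 56% of that stretch. Along the path the bonds change in one stage.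

I move on past the saddle point and look at the same three bonds again. 75% into the stretch of the path in which the bonds change, the electronic energy at B3LYP-D3(BJ)/def2-SVP in the gas phase stands at 19.3 kcal/mol above the complex of the two partners; C2-C9 is 1.55 Å long (bond order 0.91), N5-C7 is 1.51 Å long (0.93), N5-C2 is 1.88 Å long (0.37). The point at 75% of that stretch is not the path's end: its energy stands 25.1 kcal/mol above the minimum at the product end of the path. The calculation gives a reaction energy of -5.8 kcal/mol in electronic energy between the minima at the two ends of the path at B3LYP-D3(BJ)/def2-SVP in the gas phase.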